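When `[CH2:1]=[N+:7]([O-:4])CC(=O)OC` and `[CH:9]#[C:5]COC` combine, which of the two possible orientations has the lower barrier, and in what do the two transition states differ?

Two bonds have to form, and which two is the whole of the fork. C1, the methylene end of `[CH2:1]=[N+:7]([O-:4])CC(=O)OC`, and O4, its oxygen, must each bond to one carbon of the triple bond C5-C9 of `[CH:9]#[C:5]COC`. C5 carries the methoxymethyl group and C9 carries a hydrogen. No bond breaks as drawn: on either path C1-N7 drops to a single bond and C5-C9 drops to a double bond. On the substituted carbon at oxygen path, C1-C9 forms and O4-C5 forms, which gives `COC[C:5]1=[CH:9][CH2:1][N:7](CC(=O)OC)[O:4]1`. On the substituted carbon at carbon path, C1-C5 forms and O4-C9 forms, which gives `COC[C:5]1=[CH:9][O:4][N:7](CC(=O)OC)[CH2:1]1`. Each product holds a five-membered ring, with the ester side chain on N7 and the methoxymethyl group on C5. In `COC[C:5]1=[CH:9][CH2:1][N:7](CC(=O)OC)[O:4]1` C5 is bonded to O4, in `COC[C:5]1=[CH:9][O:4][N:7](CC(=O)OC)[CH2:1]1` to C1.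

Three questions open up at this fork. How far have the new bonds come at each transition state? How high is each barrier? And do the charges at the two saddle points tell the paths apart?

The charges are IAO charges and the bond orders are of Wiberg's kind, in the IAO basis, at B3LYP-D3(BJ)/def2-SVP. Both paths run through a transition state in which the reacting atoms form a ring of five atoms. The optimised structure of the one shows lengths of 2.17 Å for C1-C9 and 2.19 Å for O4-C5 at the transition state of the substituted carbon at oxygen path. Its rival has lengths of 2.24 Å for C1-C5 and 2.11 Å for O4-C9 at the transition state of the substituted carbon at carbon path. Setting the two new bonds of this second structure side by side, at the transition state of the substituted carbon at carbon path, C1-C5 and O4-C9 are about equally far along. As for the position of the saddle points along the way, the transition state is early in both paths.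

With the geometries in hand, the heights come next. What follows is electronic energy at ωB97M-V/def2-TZVP on geometries from B3LYP-D3(BJ)/def2-SVP in the gas phase wherever nothing else is named, with each barrier counted from the separated molecules. Both paths start from the same pair of molecules, `C=[N+]([O-])CC(=O)OC` and `C#CCOC`, and their barriers can be read directly against each other. In the calculation, going from the substituted carbon at oxygen path to the substituted carbon at carbon path raises the barrier in electronic energy above the separated molecules at ωB97M-V/def2-TZVP//B3LYP-D3(BJ)/def2-SVP in the gas phase by 1.4 kcal/mol, from 8.5 kcal/mol to 9.9 kcal/mol. The substituted carbon at oxygen path is favoured over the substituted carbon at carbon path, of the paths computed.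

Does the energy of the products tell the paths apart? The reaction energy in electronic energy between the separate, relaxed molecules of the two sides at ωB97M-V/def2-TZVP//B3LYP-D3(BJ)/def2-SVP in the gas phase on the substituted carbon at oxygen path, -55.7 kcal/mol, and that on the substituted carbon at carbon path, -54.9 kcal/mol, are about the same.

Now the charges at the saddle points, atom by atom. At the methylene end, the charge on C1 at the transition state of the substituted carbon at oxygen path, -0.18 e, and that at the transition state of the substituted carbon at carbon path, -0.19 e, are about the same. The oxygen and the two carbons of the former triple bond remain. One saddle point has O4 with a charge of -0.44 e at the transition state of the substituted carbon at oxygen path, C9 with a charge of -0.26 e and C5 with a charge of -0.01 e. The other has O4 with a charge of -0.42 e at the transition state of the substituted carbon at carbon path, C5 with a charge of -0.12 e and C9 with a charge of -0.16 e.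

One last comparison of the two barriers remains. The barrier in electronic energy above the separated molecules at B3LYP-D3(BJ)/def2-SVP in the gas phase on the substituted carbon at oxygen path, 1.6 kcal/mol, is lower than that on the substituted carbon at carbon path, 3.1 kcal/mol.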